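Two alkynes meet one partner here, `CC(C)/[CH:4]=[S+:6]/[O-:5]`, in which C4 bears an isopropyl group and is bonded to S6, and S6 bears O5. In the first member the alkyne is `C#CCc1ncco1`, and the reaction is drawn as `CC(C)/[CH:4]=[S+:6]/[O-:5].c1coc(C[C:2]#[CH:3])n1>>CC(C)[C@H:4]1[S:6][O:5][CH:3]=[C:2]1Cc1ncco1`. In the second member the alkyne is `[CH:3]#[C:2]CCC(=O)OC`. Both alkynes end in C3, which carries a hydrogen, and their internal carbon C2 carries a methylene. That methylene bears the oxazol-2-yl ring in one member and a (methoxycarbonyl)methyl group in the other. The change sits on the atom next to C2 and on no reacting atom itself. Two bonds form, C4-C2 and O5-C3, while C4-S6 drops to a single bond and C2-C3 drops from a triple to a double bond. The product has a five-membered ring of C4, S6, O5, C3 and C2.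

The forecaster reasoned that neither group would be conjugated with the triple bond, which would leave only an inductive effect through saturated carbon. The ester group would pull only weakly on the alkyne from two saturated carbons away. The forecaster reasoned that the two heteroatoms flanking the attachment carbon would make the oxazole ring a stronger inductive acceptor. That pull should lower the energy of the alkyne's empty orbitals and help the carbon end of the sulfine engage C2. The forecaster concluded that the oxazol-2-yl member would have the lower barrier, and it guessed a figure for the gap.

The level is ωB97M-V/def2-TZVP//B3LYP-D3(BJ)/def2-SVP in the gas phase and the energies are given in electronic energy, unless something else is named; a barrier is counted from the separated molecules. The blind forecast that the oxazol-2-yl member would have the lower barrier holds: the barrier in electronic energy above the separated molecules at ωB97M-V/def2-TZVP//B3LYP-D3(BJ)/def2-SVP in the gas phase for the oxazol-2-yl member, 21.0 kcal/mol, is lower than that for the (methoxycarbonyl)methyl member, 23.0 kcal/mol. On the size of the separation, the blind forecast of 1.2 kcal/mol for the gap by which the oxazol-2-yl member would lie below the other, both barriers taken in electronic energy above the separated molecules at ωB97M-V/def2-TZVP//B3LYP-D3(BJ)/def2-SVP in the gas phase, came out 0.8 kcal/mol too small, which counts as a hit. Taken from member to member, the barrier in electronic energy above the separated molecules at ωB97M-V/def2-TZVP//B3LYP-D3(BJ)/def2-SVP in the gas phase of the oxazol-2-yl member lies 2.0 kcal/mol below that of the (methoxycarbonyl)methyl member.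

The transition states come next, and with them the two forming bonds. The bond orders are of Wiberg's kind, in the IAO basis and the charges are IAO charges, at B3LYP-D3(BJ)/def2-SVP. The varied group stands beside C2, and the pair to ask about is C4-C2 with O5-C3. In the oxazol-2-yl member, C4-C2 and O5-C3 are about equally far along at the transition state of the oxazol-2-yl member. For the other alkyne, C4-C2 and O5-C3 are about equally far along at the transition state of the (methoxycarbonyl)methyl member. Along the path, the transition state is early in both members. Set side by side, the two members are about the same in the share of its change in bond order that C4-C2 has made, the share of its change in bond order that O5-C3 has made, the charge on C4, the charge on O5 and the charge on C2, all at the transition state. At the terminal alkyne carbon, the calculation has a charge of -0.12 e on C3 at the transition state of the oxazol-2-yl member and a charge of -0.14 e on C3 at the transition state of the (methoxycarbonyl)methyl member.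

The step closes on the five-membered ring. For that end point, the reaction energy in electronic energy between the separate, relaxed molecules of the two sides at ωB97M-V/def2-TZVP//B3LYP-D3(BJ)/def2-SVP in the gas phase for the (methoxycarbonyl)methyl member, -52.6 kcal/mol, is higher than that for the oxazol-2-yl member, -54.7 kcal/mol. One further pair of barriers completes the comparison. The barrier in electronic energy above the separated molecules at B3LYP-D3(BJ)/def2-SVP in the gas phase for the oxazol-2-yl member, 9.7 kcal/mol, is lower than that for the (methoxycarbonyl)methyl member, 12.2 kcal/mol.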